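In `c1coc([C@@H:5]2[N:2]=[CH:7][CH2:8]2)n1>>c1coc(/[CH:5]=[N:2]/[CH:7]=[CH2:8])n1` one bond has to break and none has to form: C8-C5 breaks, and each remaining change at the labelled atoms is a change of bond order. The reactant is a four-membered ring of C5, N2, C7 and C8, read in that sequence round the ring, and it holds one double bond, the one between N2 and C7. C5 is the saturated ring carbon next to nitrogen. It carries one hydrogen and the oxazole ring, attached through the oxazole carbon that lies between the oxygen and the nitrogen of that ring. C7 carries one hydrogen, C8 carries two, and N2 carries none. Cutting C8-C5 opens the four-membered ring and leaves the same four atoms as a chain, with N2 joined to C5 and C7, and C7 joined to C8. In that chain C7-N2 drops to a single bond. C8-C7 rises to a double bond, and C8 is then a methylene end. N2-C5 rises to a double bond as well. The product thus has double bonds at both ends of the chain and a single bond between them. The oxazole ring stays on C5, and none of its bonds is among those that change. C5 is a stereocentre in the reactant. In the product it is a doubly bonded carbon with one hydrogen, and the stereocentre is gone. Across the double bond between C5 and N2 the product is drawn E, with the oxazole ring and C7 on opposite sides. One molecule goes in and one comes out, so the whole change is this single ring opening. How high is the barrier to that opening?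

No structure was relaxed in a solvent: each number there rests on single points at the gas-phase geometries and is set against the gas phase; energies are electronic, at B3LYP-D3(BJ)/def2-SVP, the barrier counted from the minimum at the reactant end of the path; 0.5 kcal/mol or less counts as about the same. The calculation finds a barrier of 28.0 kcal/mol in the gas phase for this ring opening. The conductor-like model raises the barrier by 0.4 kcal/mol in acetonitrile and raises it by 0.2 kcal/mol in toluene: both count as about the same as in the gas phase. SMD raises the barrier by 1.4 kcal/mol in acetonitrile and raises it by 1.0 kcal/mol in toluene. Between the conductor-like model and SMD the barrier differs most for acetonitrile: by 1.0 kcal/mol, SMD's being the higher. The charges are IAO charges. The labelled atoms are, as drawn, the atoms of the reactant's ring, C5, N2, C7 and C8: at them C8-C5 breaks, N2-C5 and C8-C7 each rise to a double bond, and C7-N2 drops to a single bond. Signs aside, the labelled atoms bear about as much charge at the transition state as at the reactant end of the path. Of every 100 steps computed alike whose labelled atoms bear about as much charge, signs aside, at the transition state, acetonitrile in the conductor-like model lowers the barrier in 48, leaves it about the same in 35 and raises it in 17: this step is one of the 35 with about the same barrier; in SMD acetonitrile raises this step's barrier.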